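On seeing the two structures, the forecaster thought of a ring closure in which neither component would readily give electrons to the other. The forecaster reasoned that the nitro group would drain density from the four-carbon chain, and that the two imide carbonyl groups would do the same to the ring double bond. The frontier orbitals were therefore expected to lie widely apart, and the barrier was expected to be high for a cycloaddition of this type.

On the geometry, the forecaster argued that the unsubstituted end of the chain should carry the larger coefficient in the donating orbital, so that the bond made there should be the shorter of the two at the saddle point. The bond at the nitro-bearing carbon was expected to be the longer one, since the forecaster judged that carbon less willing to donate. The forecaster pictured a saddle point that would be central on the path.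

What the drawn structures themselves fix can be stated briefly. In the naming used below, partner A is `[CH2:6]=[CH:4]/[CH:8]=[CH:1]/[N+](=O)[O-]`, which bears C1, C4, C6 and C8, and partner B is `O=C1[CH:3]=[CH:5]C(=O)N1C1CC1`, which bears C3 and C5. The nitro group stands on C1, and C6 is the methylene end of the chain. C6-C3 forms and C1-C5 forms, so a cyclohexene ring is fused onto the imide ring. C6-C4 and C8-C1 each drop to a single bond, C3-C5 drops to a single bond as well, and C4-C8 rises to a double bond. The reacting atoms form a ring of six at the transition state, which is the endo one.

The geometry of that saddle point comes before any energy. At the methylene end, the optimised structure has C6-C3 at 2.20 Å at the transition state. The forecast of 2.15 Å for C6-C3 came out 0.05 Å too short, which counts as a hit. At the nitro-bearing carbon, the same structure has C1-C5 at 2.34 Å. For this second distance, the forecast of 2.45 Å for C1-C5 came out 0.11 Å too long, which counts as a hit.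

The energy of the step requires a convention, stated once: the level is ωB97M-V/def2-TZVP//B3LYP-D3(BJ)/def2-SVP in the gas phase and the energies are given in electronic energy, unless something else is named; a barrier is counted from the separated molecules. The orbital energies of the two molecules yield a gap of 4.7 eV from the HOMO of partner A to the LUMO of partner B at B3LYP-D3(BJ)/def2-SVP, and for the opposite pairing a gap of 4.2 eV from the HOMO of partner B to the LUMO of partner A at B3LYP-D3(BJ)/def2-SVP. A decomposition of the climb at the level of the geometry is also available: the 18.1 kcal/mol of electronic energy to distort partner A, the 8.0 kcal/mol of electronic energy to distort partner B and the electronic interaction energy of -20.5 kcal/mol between them add up to the barrier of 5.6 kcal/mol in electronic energy above the separated molecules at B3LYP-D3(BJ)/def2-SVP in the gas phase. The single-point calculation arrives at a 13.0 kcal/mol barrier in electronic energy above the separated molecules at ωB97M-V/def2-TZVP//B3LYP-D3(BJ)/def2-SVP in the gas phase. As to this height, the blind forecast of 24.0 kcal/mol for the barrier in electronic energy above the separated molecules at ωB97M-V/def2-TZVP//B3LYP-D3(BJ)/def2-SVP in the gas phase came out 11.0 kcal/mol too high. The ring closure itself comes with a -49.9 kcal/mol reaction energy in electronic energy between the separate, relaxed molecules of the two sides at ωB97M-V/def2-TZVP//B3LYP-D3(BJ)/def2-SVP in the gas phase.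

What remains is the place of the saddle point between the two ends of the path, which is judged through bond orders. A definition is needed here: by bond order is meant the Wiberg bond order in the IAO basis, by charge the IAO charge, at B3LYP-D3(BJ)/def2-SVP. Among the bonds of the six-atom ring, the analysis assigns a bond order of 0.36 for C6-C3 at the transition state and a bond order of 0.28 for C1-C5. For the pair of new bonds, the two forming bonds have made 32% of their change in bond order on average. The analysis further reports a synchronicity of 0.88 at the transition state, and along the path the bonds change in one stage. On the position along the path, the blind forecast that the transition state would be central does not hold: the transition state is early.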